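In `C(C[C@H]1[C@]2(C)CCC[C@@]([C@H]2CCC1=C)(C)C(O)=O)[C@H](C[CH:7]=[O:11])C.[OH:4][C:5]([C@H]1[N:6](CCC1)/[CH:8]=[CH:2]\C)=O>>[O-:4][C:5](=O)[C@@H]1CCC/[N+:6]1=[CH:8]/[C@H:2]([C@@H:7](C[C@H](C)CC[C@H]1[C@]2(C)CCC[C@@]([C@H]2CCC1=C)(C)C(O)=O)[OH:11])C` the aldehyde carbon C7 bears O11, one hydrogen and a methylene group of the side chain of the substrate. In the propanal proline enamine, C2 bears a methyl group and is double-bonded to C8, and C8 sits on the ring nitrogen N6. The ring carbon next to N6 carries the carboxylic acid group, with H4 on O4.

Setting the two sides next to each other, two bonds form, C7-C2 and O11-H4, and one breaks, H4-O4. C8-C2 drops to a single bond, N6-C8 rises to a double bond, and C7-O11 turns into a single bond. The product has a positive formal charge on N6 and a negative one on O4.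

The drawing shows an addition of a proline enamine to an aldehyde.

How high is the barrier of this step? Does one number describe it, and what does that number depend on?

For the energies below, the scale is gas-phase electronic energy, from the isolated molecules, if nothing else is said. The source of both geometries and energies is the neural network potential OrbMol v2. The step has an 8.1 kcal/mol barrier, in electronic energy, above the separate molecules. The path was followed from a single starting conformer.

What becomes of this barrier when the bare electronic energy gives way to free energy? The barrier measured from the isolated molecules goes up by 16.8 kcal/mol when free energy (low modes after Grimme, 298 K, 1 atm) is used instead of electronic energy. In the treatment of low modes after Grimme, each vibration's entropy lies between that of a harmonic oscillator and that of a free rotor, the softer the vibration the closer to the rotor, while zero-point energy and enthalpy stay harmonic. The step then has a 24.9 kcal/mol barrier, in free energy, above the isolated molecules.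

From where is the barrier counted? Two partners offer two answers: the molecules apart, or the pair that they form. The electronic barrier is 10.5 kcal/mol higher from the partners' complex than from the isolated molecules. The same saddle point carries an 18.6 kcal/mol barrier, in electronic energy, above the partners' complex. In free energy it carries a 20.3 kcal/mol barrier, in free energy, above the complex of both partners.

Where does the step lead? This reaction has a 4.6 kcal/mol reaction energy, in electronic energy, from start to end of the path (a count that starts at the reactant complex). The potential aims to copy ωB97M-V/def2-TZVPD. To agree with DFT on similar steps, the energy of the saddle point was lowered by three tenths of a kcal/mol.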